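`O=[S:3]1(=O)[CH2:1][CH:5]=[C:6](c2c(F)c(F)c(F)c(F)c2F)[CH2:7]1`

The bonds to account for are C1-S3 and C7-S3, both of which break in `O=[S:3]1(=O)[CH2:1][CH:5]=[C:6](c2c(F)c(F)c(F)c(F)c2F)[CH2:7]1>>O=[S:3]=O.Fc1c(F)c(F)c([C:6]([CH:5]=[CH2:1])=[CH2:7])c(F)c1F`.

As drawn, from left to right, this step is a cheletropic loss of sulfur dioxide from a 3-sulfolene to a diene.

What is the starting molecule? It is `O=[S:3]1(=O)[CH2:1][CH:5]=[C:6](c2c(F)c(F)c(F)c(F)c2F)[CH2:7]1`, a five-membered ring of one sulfur atom and four carbon atoms. Read round the ring, S3 is bonded to C1, C1 to C5, C5 to C6, C6 to C7, and C7 back to S3. The one double bond of the ring is C5-C6.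

What sits on these atoms? S3 carries two oxygen atoms, each by a double bond, and has C1 and C7 as its two carbon partners. C1 and C7 are methylene carbons, with two hydrogens each. C5 bears one hydrogen. C6 bears no hydrogen; its substituent is a pentafluorophenyl group, a benzene ring with fluorine on all five carbons that are free of C6.

What stands on the product side? There are two separate molecules. One is sulfur dioxide, `O=[S:3]=O`, in which S3 has no carbon partner. The other is the diene `[CH2:1]=[CH:5][C:6](=[CH2:7])c1c(F)c(F)c(F)c(F)c1F`, an open chain of C1, C5, C6 and C7 with methylene ends at C1 and C7 and the pentafluorophenyl group on C6.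

Which bonds are new in the diene? No two atoms that were apart in the ring end up bonded. C1-C5 rises to a double bond, and C6-C7 rises to a double bond. C5-C6 drops to a single bond.

All energies are electronic energies in the gas phase; a reaction energy is the difference between the separate, relaxed molecules of the two sides; both levels are run on one set of geometries, from B3LYP-D3(BJ)/def2-SVP.

At B3LYP-D3(BJ)/def2-SVP this step's reaction energy is 8.2 kcal/mol; at ωB97M-V/def2-TZVP it is 17.0 kcal/mol, a shift of +8.8 kcal/mol.

Over 493 counted steps of this class, the shift has a median of +8.8 kcal/mol, eight of ten from +7.6 kcal/mol to +10.1 kcal/mol; this step, one of those counted, lies inside that span.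

Given a further step of the class, the class's rule gives that step's reaction energy at ωB97M-V/def2-TZVP as the one at B3LYP-D3(BJ)/def2-SVP plus 8.8 kcal/mol, give or take 1.3 kcal/mol, that span's farthest reach from its median; it is the shift's spread that the margin measures: how near either level comes to the true value is another matter.

Worked on this step, 8.2 kcal/mol plus 8.8 kcal/mol makes 17.0 kcal/mol: the value at ωB97M-V/def2-TZVP, to the tenth.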